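The groups at the reacting atoms can be read directly from the drawing `C[C:9]#[N+:2][CH2-:5].C[C:6]#[C:7]c1ccccc1Cl>>C[C:9]1=[N:2][CH2:5][C:6](C)=[C:7]1c1ccccc1Cl`. In `C[C:9]#[N+:2][CH2-:5]`, C9 carries a methyl group and is triply bonded to N2, which bears the formal positive charge; N2 is also joined to C5, a methylene end with the formal negative charge. In `C[C:6]#[C:7]c1ccccc1Cl`, C6 carries a methyl group, and C7, at the other end of the triple bond, carries a phenyl ring with a chlorine atom on the ring carbon next to the point of attachment. The step drawn here, read from left to right, is a 1,3-dipolar cycloaddition of a nitrile ylide to an alkyne. The product `C[C:9]1=[N:2][CH2:5][C:6](C)=[C:7]1c1ccccc1Cl` is a neutral five-membered ring of C9, N2, C5, C6 and C7. Two new bonds stand in it: C9-C7 joins the methyl-bearing carbon of the ylide to the alkyne carbon bearing the chlorophenyl group, and C5-C6 joins the methylene end to the methyl-bearing alkyne carbon. No bond breaks. The triple bond C7-C6 of the alkyne is a double bond in the ring, and the carbon-nitrogen triple bond of the ylide is likewise a double bond there. Neither formal charge remains. Both levels are run on one set of geometries, from B3LYP-D3(BJ)/def2-SVP; reaction energies are differences between the separate, relaxed molecules of the two sides; all energies are electronic energies in the gas phase. From M06-2X/def2-TZVP to ωB97M-V/def2-TZVP this step's reaction energy goes from -89.6 kcal/mol to -95.9 kcal/mol: a shift of -6.3 kcal/mol. Among the 296 steps counted for this class, shifts run from -5.7 kcal/mol to -4.2 kcal/mol in eight cases of ten, with a median of -4.8 kcal/mol; this step, one of those counted, lies under that span. As to a further step of the class, its reaction energy at M06-2X/def2-TZVP less 4.8 kcal/mol stands for the one at ωB97M-V/def2-TZVP, usually to within 0.9 kcal/mol, as far as that span reaches from the median; it is the shift's spread that the margin measures: how near either level comes to the true value is another matter. For this step the rule yields -89.6 kcal/mol less 4.8 kcal/mol, that is -94.4 kcal/mol, against -95.9 kcal/mol at ωB97M-V/def2-TZVP, 1.5 kcal/mol away, outside the margin.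

How often such an estimate holds was counted on some computed cases of the class; for further cases it may hold less often.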